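`[CH2:3]=[CH:6][CH:9]=[O:4].C1CO[CH:1]=[CH:5]C1`

Six atoms make up the ring in which every bond of this step changes: C1, C3, C6, C9, O4 and C5. Four of them, C3, C6, C9 and O4, come from `C=CC=O`, whose labelled form is `[CH2:3]=[CH:6][CH:9]=[O:4]`. The other two, C1 and C5, are the double bond of `[CH:5]1=[CH:1]OCCC1`. The product is `C1=CO[C@H]2CCCO[C@H]2C1`, and the transition state has the endo shape.

What has to happen within that ring? Two bonds form, C3-C1 and O4-C5. C3-C6, C9-O4 and C1-C5 each drop to a single bond. C6-C9 rises to a double bond.

How high is the saddle point? One convention has to be fixed to begin with: energies are given in electronic energy at ωB97M-V/def2-TZVP//B3LYP-D3(BJ)/def2-SVP in the gas phase, unless something else is named, and a barrier is counted from the separated molecules. For the bare energy the calculation finds a barrier of 30.3 kcal/mol in electronic energy above the separated molecules at ωB97M-V/def2-TZVP//B3LYP-D3(BJ)/def2-SVP in the gas phase.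

What does the zero-point energy do to this number? With it included, the saddle point stands at a barrier of 31.9 kcal/mol in electronic energy with zero-point energy above the separated molecules at ωB97M-V/def2-TZVP//B3LYP-D3(BJ)/def2-SVP in the gas phase.

And the enthalpy? The enthalpy of activation is the difference in heat content between the saddle point and the chosen starting point, thermal terms included. The step then shows a barrier of 31.0 kcal/mol in enthalpy above the separated molecules at ωB97M-V/def2-TZVP//B3LYP-D3(BJ)/def2-SVP in the gas phase.

What does the free energy say? In the harmonic treatment the computed value is a barrier of 44.7 kcal/mol in free energy (harmonic, 1 atm) above the separated molecules at ωB97M-V/def2-TZVP//B3LYP-D3(BJ)/def2-SVP in the gas phase.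

Does the handling of the low modes matter? With the other treatment of them the result is a barrier of 45.1 kcal/mol in free energy (low modes after Grimme, 1 atm) above the separated molecules at ωB97M-V/def2-TZVP//B3LYP-D3(BJ)/def2-SVP in the gas phase.

Does the standard state matter? For the same treatment of the low modes, the other standard state leads to a barrier of 43.2 kcal/mol in free energy (low modes after Grimme, 1 M) above the separated molecules at ωB97M-V/def2-TZVP//B3LYP-D3(BJ)/def2-SVP in the gas phase.

All these values share one starting point. From where else can the count begin? The two partners form a complex, and this complex is a zero of its own. From it the optimised structures yield a barrier of 32.5 kcal/mol in electronic energy above the complex of the two partners at ωB97M-V/def2-TZVP//B3LYP-D3(BJ)/def2-SVP in the gas phase.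

How does the free energy look from the complex? There the climb comes out as a barrier of 35.8 kcal/mol in free energy (low modes after Grimme, 1 atm) above the complex of the two partners at ωB97M-V/def2-TZVP//B3LYP-D3(BJ)/def2-SVP in the gas phase.

How do the two zeros lie at the level of the geometries themselves? As for that, counted from the complex of the two partners the barrier in electronic energy at B3LYP-D3(BJ)/def2-SVP in the gas phase is 4.6 kcal/mol higher than counted from the separated molecules. The depth of the complex is no sharp number here: in a double-zeta basis close partners borrow each other's basis functions, and that lowers both the complex and the transition state by a few kcal/mol against the separated molecules.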